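Two bonds have to be made in `CS(=O)(=O)[N:6]=[N+:3]=[N-:4].C/[CH:8]=[CH:2]/CC#N>>CS(=O)(=O)[N:6]1[N:3]=[N:4][C@@H:8](C)[C@@H:2]1CC#N`: N6-C2 and N4-C8. Nothing has to break outright, but N6-N3 drops to a single bond, and C2-C8 drops to a single bond. N3-N4 is drawn double on both sides of the arrow. As drawn, from left to right, this step is a 1,3-dipolar cycloaddition of an azide to an alkene. Partner A is `CS(=O)(=O)[N:6]=[N+:3]=[N-:4]`, which bears N3, N4 and N6, and partner B is `C/[CH:8]=[CH:2]/CC#N`, which bears C2 and C8.

Now look at what sits on those atoms. N6 carries the methanesulfonyl group. C8 carries a methyl group, and C2 carries a methylene that links it to the cyano group. The drawn product is a five-membered ring of N6, N3, N4, C8 and C2. Do both new bonds grow in a single event, or is there an intermediate to reckon with? How long are they at the top of the climb, how far has each come, which partner feeds electrons to which, and what does the whole thing cost?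

On the matter of an intermediate, the path runs in one stage. At the saddle point the optimised structure has lengths of 2.21 Å for N6-C2 and 2.12 Å for N4-C8 at the transition state. The finished ring has an N6-C2 distance of 1.47 Å at the product end of the path and an N4-C8 distance of 1.49 Å.

To judge how far the bonds have come, bond orders help, and charges are IAO charges and bond orders are Wiberg bond orders in the IAO basis, at B3LYP-D3(BJ)/def2-SVP. N6-C2 has covered 30% of the way to its product bond order at the transition state, and N4-C8 has covered 38% of the way to its product bond order. The two forming bonds have made 34% of their change in bond order on average, and this is an early transition state. The transition state also shows an N6-N3 bond order of 1.34 at the transition state, a C2-C8 bond order of 1.52 and an N3-N4 bond order of 2.13.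

Next, the flow of electrons: which partner pays in? Partner B has given up 0.14 e of charge at the transition state, and partner A has taken up 0.14 e of charge at the transition state. The frontier orbitals of the free molecules bear on the same question: the gap from the HOMO of partner B to the LUMO of partner A at B3LYP-D3(BJ)/def2-SVP, 5.3 eV, is smaller than the gap from the HOMO of partner A to the LUMO of partner B at B3LYP-D3(BJ)/def2-SVP, 8.0 eV.

Getting to the saddle point means bending both molecules out of their resting shapes, and that has a price. Before any energy, the ground rules: energies are given in electronic energy at ωB97M-V/def2-TZVP//B3LYP-D3(BJ)/def2-SVP in the gas phase and a barrier is counted from the complex of the two partners, unless something else is named. What does the bending cost for each partner? In the calculation, the electronic distortion energy of partner A at B3LYP-D3(BJ)/def2-SVP in the gas phase, 26.1 kcal/mol, is larger than that of partner B, 8.8 kcal/mol. Set against that bill is an electronic interaction energy of -22.7 kcal/mol between the two distorted partners at the transition state at B3LYP-D3(BJ)/def2-SVP in the gas phase. The 26.1 kcal/mol of electronic energy to distort partner A, the 8.8 kcal/mol of electronic energy to distort partner B and the electronic interaction energy of -22.7 kcal/mol between them add up to the barrier of 12.2 kcal/mol in electronic energy above the separated molecules at B3LYP-D3(BJ)/def2-SVP in the gas phase.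

How high is the step on the main count? The calculation gives a barrier of 25.8 kcal/mol at ωB97M-V/def2-TZVP//B3LYP-D3(BJ)/def2-SVP in the gas phase, in electronic energy, above the complex of the two partners. And where does the step end? Past the saddle point, the ring comes out with a reaction energy of -25.6 kcal/mol at ωB97M-V/def2-TZVP//B3LYP-D3(BJ)/def2-SVP in the gas phase, in electronic energy, between the minima at the two ends of the path.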